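`C[C:10](=[O:9])[C:3](C1CCC1)=[C:8]=[O:4].FC(F)(F)[CH:2]=[O:5]>>C[C:10]1=[C:3](C2CCC2)[C:8](=[O:4])[O:5][C@@H:2](C(F)(F)F)[O:9]1`

`C[C:10](=[O:9])[C:3](C(F)F)=[C:8]=[O:4].FC(F)(F)[CH:2]=[O:5]>>C[C:10]1=[C:3](C(F)F)[C:8](=[O:4])[O:5][C@H:2](C(F)(F)F)[O:9]1`

Taken from left to right as drawn, each of the two reactions is a [4+2] cycloaddition of an alpha-oxoketene with a carbonyl compound to a 1,3-dioxin-4-one.

One group separates the two reactions: the cyclobutyl member has a cyclobutyl group on C3, and the difluoromethyl member has a difluoromethyl group on that same atom. The left-hand side of each member holds two separate molecules. In the alpha-oxoketene, C3 is bonded to the acetyl carbon C10, which has a double bond to O9, and C3 also has a double bond to the ketene carbon C8, which has a double bond to O4. The partner is trifluoroacetaldehyde, with a double bond between C2 and O5 and a trifluoromethyl group on C2. The right-hand side of each member is one molecule with a six-membered ring. Its ring atoms run in the sequence O9, C10, C3, C8, O5, C2, and C2 is bonded back to O9. Two bonds form in both members, O9-C2 and C8-O5. C10-C3 rises to a double bond. O9-C10 drops to a single bond, C3-C8 drops to a single bond, and C2-O5 drops to a single bond. The changed group stands on C3 on both sides, an atom whose bonds change. C10 and C8 are the neighbours of C3, which places the group next to these two atoms. O9 and O5 lie further off, and C2 stands opposite C3 in the ring.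

The reaction energies compared are electronic ones, for the gas phase; reactants and products keep the structures optimised at B3LYP-D3(BJ)/def2-SVP, at whichever level their energy is computed; lower means more negative or less positive, and a lower member is named only where the two differ by more than 1.0 kcal/mol; one definition serves both members: right-hand side less left-hand side, taken between the separate, relaxed molecules of the two sides.

The cyclobutyl member's reaction energy at B3LYP/def2-SVP amounts to -30.7 kcal/mol, the difluoromethyl member's to -31.2 kcal/mol; with a difference of 0.5 kcal/mol no lower member is named.

For the reaction energy at B3LYP-D3(BJ)/def2-SVP the calculation returns -36.0 kcal/mol for the cyclobutyl member and -37.2 kcal/mol for the difluoromethyl member; the difluoromethyl member's reaction energy is the lower of the two, by 1.2 kcal/mol.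

The difference, the difluoromethyl member's reaction energy less the cyclobutyl member's, is what a formal exchange would cost or give: the difluoromethyl member's reaction forwards together with the cyclobutyl member's backwards.

On going from B3LYP/def2-SVP to B3LYP-D3(BJ)/def2-SVP the reaction energy of the cyclobutyl member shifts by -5.3 kcal/mol, the one of the difluoromethyl member by -6.0 kcal/mol; the difference reads -0.5 kcal/mol at B3LYP/def2-SVP and -1.2 kcal/mol at B3LYP-D3(BJ)/def2-SVP and so changes by 0.7 kcal/mol.

In this class, where 828 pairs of 470 reactions are counted, signs aside, the median is 5.6 kcal/mol for a reaction energy's shift and 0.5 kcal/mol for a difference's change, and 1.1 kcal/mol bounds the change in eight pairs out of ten; 572 pairs can be ranked at B3LYP/def2-SVP, and at B3LYP-D3(BJ)/def2-SVP the ranking is unchanged in 503, reversed in 1 and lost, as too close, in 68; this pair is one of the pairs counted for the class.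

On a further pair from this class, the difference at B3LYP-D3(BJ)/def2-SVP can be put equal to the one at B3LYP/def2-SVP, a rule that is off by 1.1 kcal/mol or less eight times out of ten; of the 572 ranked pairs the ranking survives in 503; single reaction energies are shifted at least twice as much, 5.6 kcal/mol against 0.5 kcal/mol in the median; what is measured is the change of level, not the error of either level.

For this pair the rule is off by 0.7 kcal/mol, a miss within the 1.1 kcal/mol that covers eight pairs in ten; no ranking can be given at B3LYP/def2-SVP; at B3LYP-D3(BJ)/def2-SVP the difluoromethyl member is the lower.

How often such an estimate holds was counted on some computed cases of the class; for further cases it may hold less often.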